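Two bonds are at stake in `O=c1[c:9](c(Cl)sn1CCC(=O)OC)[Cl:2].c1cccc[c:4]1[O-:6]>>O=c1[c:9]([O:6][c:4]2ccccc2)c(Cl)sn1CCC(OC)=O.[Cl-:2]`: C9-O6 forms and C9-Cl2 breaks. The ring of the substrate has five atoms: nitrogen, sulfur and three carbons. C9 stands next to the ring carbonyl, and the ring carbon beside sulfur bears a second chlorine, which the product keeps. The negative charge sits on O6 in the phenoxide and on Cl2 in the chloride.

What happens here is an attack of an anionic nucleophile on a halogen-bearing aromatic carbon.

What has to be known about this step? How high is its saddle point, in which kind of energy, and above which zero? Is one number enough?

Any answer needs its terms named: gas-phase electronic energy is meant, measured from the separated molecules, save where noted. The source of structures and energies is OrbMol v2 (a neural network potential).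

What does the bare electronic energy give? The step has a barrier of 3.5 kcal/mol, in electronic energy, above the separated molecules. A sceptic asks next what the vibrations change, and that calls for a free energy with its treatment of soft motions named. The treatment of low modes after Grimme places the entropy of each vibration between that of a harmonic oscillator and that of a free rotor, the closer to the rotor the softer the vibration, and it leaves zero-point energy and enthalpy harmonic. Free energy (298 K, 1 atm, low modes treated after Grimme) instead of electronic energy lifts the barrier measured from the separated molecules by 14.2 kcal/mol. The step then carries a barrier of 17.7 kcal/mol, in free energy, above the separated molecules. The path started from one initial conformer.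

One more question remains open: does the separated pair of molecules settle the matter of the zero? A second zero belongs to the same saddle point. From the partners' complex the electronic barrier is 23.1 kcal/mol higher than from the separated molecules. That zero gives the step a barrier of 26.6 kcal/mol, in electronic energy, above the complex of both partners. In free energy, it gives a barrier of 26.0 kcal/mol, in free energy, above the complex of both partners.

What remains is where the step leads. This step has a reaction energy of -19.6 kcal/mol, in electronic energy, between the two end minima, where the products stay together as one complex (a count from the complex of the reactants, not from the separated molecules). The potential mimics ωB97M-V/def2-TZVPD. The energy of the saddle point was lowered by three tenths of a kcal/mol, a correction fitted to DFT on like steps.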